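How much does the barrier of this step depend on the kind of calculation, and what should I allow for on a next step like it?

Start from the drawing: `Brc1ccc([C:3]2=[CH:4][CH:6]=[CH:9][CH2:1][S:8]2)cc1>>Brc1ccc([C:3](/[CH:4]=[CH:6]\[CH:9]=[CH2:1])=[S:8])cc1`. On the left, S8 is bonded to two ring carbons: C1, a methylene carbon that bears two hydrogens, and C3, which bears a para-bromophenyl group and no hydrogen. The ring has six atoms, S8, C1, C9, C6, C4 and C3, with double bonds at C4-C3 and C9-C6. C4, C6 and C9 each bear one hydrogen. As drawn, from left to right, this step is a six-electron ring opening of a 2H-thiopyran, in which the bond from sulfur to the saturated ring carbon breaks, to an open-chain thiocarbonyl compound with a cis middle double bond. Now take the bonds one at a time. S8-C1 breaks. S8-C3 rises to a double bond, and S8 now has C3 as its one neighbour. C1-C9 rises to a double bond, and C1 is now the methylene end of the open chain. C6-C4 rises to a double bond. C9-C6 drops to a single bond, and C4-C3 drops to a single bond. Electronic energies in the gas phase, barriers from the reactant at its lowest located minimum; both levels on geometries from B3LYP-D3(BJ)/def2-SVP. +7.4 kcal/mol: by so much this step's barrier moves from B3LYP-D3(BJ)/def2-SVP, 25.7 kcal/mol, to ωB97M-V/def2-TZVP, 33.1 kcal/mol. Computed alike, 290 steps of its class show a median move of +8.0 kcal/mol; between +7.2 kcal/mol and +8.5 kcal/mol fall eight of ten moves: this step lies inside that span. A next step of this class computed alike: its barrier at B3LYP-D3(BJ)/def2-SVP plus the class's median, give or take 0.8 kcal/mol, is what to expect at ωB97M-V/def2-TZVP: it held in eight of ten or more of these steps. If nothing is added, this step's barrier at B3LYP-D3(BJ)/def2-SVP is 7.4 kcal/mol off the one at ωB97M-V/def2-TZVP; counting the median in, the sum is 33.7 kcal/mol, the distance 0.6 kcal/mol: within the allowance. The 290 steps counted include this step.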